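`C/[N+:8]([O-:1])=[CH:6]/c1cccc(Cl)c1.C1[CH:2]=[CH:4]1`

The reacting atoms form a ring of five atoms: O1, N8 and C6 come from the first partner, `C/[N+:8]([O-:1])=[CH:6]/c1cccc(Cl)c1`, and C2 and C4 from the second, `C1[CH:2]=[CH:4]1`. In the first partner N8 carries a formal positive charge and a methyl group, O1 carries the formal negative charge, and C6 is drawn with a double bond to N8 and holds the chlorophenyl ring. In the second partner C2 and C4 are the two doubly bonded carbon atoms of a three-membered ring, whose third member is a methylene group. The product, `C[N:8]1[O:1][C@@H:4]2C[C@@H:2]2[C@@H:6]1c1cccc(Cl)c1`, keeps the three-membered ring and joins it, along the edge from C2 to C4, to a new ring that contains N8 and O1 side by side. Reading the two drawings against each other gives the list of changes. C6-C2 forms. O1-C4 forms. C6-N8 drops to a single bond, and C2-C4 drops to a single bond as well. The arrangement at the saddle point is the exo one.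

The drawings leave several things open. Do the two new bonds change together or one after the other? Where along the path does the transition state lie, and how long are the two contacts there? How high is the barrier? Two conventions are needed for the answers. For the bonds, by bond order is meant the Wiberg bond order in the IAO basis, by charge the IAO charge. For the energies, the level is B3LYP-D3(BJ)/def2-SVP in the gas phase and the energies are given in electronic energy, unless something else is named; a barrier is counted from the complex of the two partners.

The order of events comes first, and the two ends of the first partner, C6 and O1, are the atoms to watch as each meets its carbon atom of the small ring. In the calculation, along the path O1-C4 and C6-C2 change together.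

The next place to look at is the top of the energy profile, where the two contacts across the ring of reacting atoms tell how the partners are held. As computed, 40% into the stretch of the path in which the bonds change, the electronic energy at B3LYP-D3(BJ)/def2-SVP in the gas phase stands at 11.1 kcal/mol above the complex of the two partners; C6-C2 is 2.35 Å long (bond order 0.27), O1-C4 is 2.14 Å long (0.30). The location of the saddle point is then settled: the transition state comes at 40% of the stretch of the path in which the bonds change. The height of the climb is a barrier of 11.1 kcal/mol in electronic energy above the complex of the two partners at B3LYP-D3(BJ)/def2-SVP in the gas phase. A single-point energy on the same geometries yields a barrier of 14.0 kcal/mol in electronic energy above the complex of the two partners at ωB97M-V/def2-TZVP//B3LYP-D3(BJ)/def2-SVP in the gas phase.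

What remains is the product end of the path, where the same two distances and bond orders are to be read again, now beside the energy on the other side of the saddle point. There, 96% into the stretch of the path in which the bonds change, the electronic energy at B3LYP-D3(BJ)/def2-SVP in the gas phase stands at 30.1 kcal/mol below the complex of the two partners; C6-C2 is 1.68 Å long (bond order 0.89), O1-C4 is 1.53 Å long (0.89).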